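In `COC(=O)c1cc[c:8]([O:3]/[C:1](C)=[N:4]/C)cc1>>COC(=O)c1cc[c:8]([N:4](C)[C:1](C)=[O:3])cc1`, the bond to be made is C8-N4 and the bond to be broken is C8-O3. As drawn, from left to right, this step is a Chapman rearrangement. The reactant is an aryl imidate, and its four reacting atoms are linked in the sequence C8, O3, C1, N4. C8 is a carbon of the benzene ring, and in the reactant it bears the imidate oxygen O3 as its one substituent outside the ring. Opposite C8 across the six-membered ring stands the carbon that carries the methyl ester group, which is drawn unchanged on both sides of the arrow. O3 is a two-coordinate oxygen linking C8 to C1. C1 carries a methyl group, a single bond to O3 and a double bond to N4. N4 is the imine nitrogen, with a methyl group as its one further substituent and no bond to the ring. In the reactant, N4 and C8 are thus separated by two atoms, C1 and O3. Reactant and product are isomers: the aryl group passes from oxygen to nitrogen, and no hydrogen atom changes its place. In the same step, O3-C1 rises to a double bond and C1-N4 drops to a single bond. The product is a tertiary amide. Its new C8-N4 bond places the aryl ring on N4, which now bears that ring, its methyl group and C1. C1 now bears its methyl group, N4 and the carbonyl oxygen O3.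

Barriers from the reactant at its lowest located minimum, in electronic energy, in the gas phase, on geometries optimised at B3LYP-D3(BJ)/def2-SVP. -0.3 kcal/mol: by so much this step's barrier moves from B3LYP/def2-SVP, 37.7 kcal/mol, to B3LYP-D3(BJ)/def2-SVP, 37.4 kcal/mol. The class's own record, 117 steps computed alike: a median move of -0.3 kcal/mol, eight of ten from -1.6 kcal/mol to +0.2 kcal/mol: this step lies inside that span. The class's median move, -0.3 kcal/mol, is small: what counts on a next step of this class computed alike is the allowance: the barrier at B3LYP/def2-SVP with the median added came within 1.3 kcal/mol of the barrier at B3LYP-D3(BJ)/def2-SVP in eight of ten or more of these steps. For this step the sum is 37.4 kcal/mol and the barrier at B3LYP-D3(BJ)/def2-SVP 37.4 kcal/mol: 0.0 kcal/mol apart, within the allowance; taken as it is, the barrier at B3LYP/def2-SVP misses that at B3LYP-D3(BJ)/def2-SVP by 0.3 kcal/mol; this step is one of the 117 steps counted.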